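`N#C[C:1]1=[C:3](c2cccc(Cl)c2)[C@H:9]2O[C@@H:4]1[CH:7]=[CH:5]2`

Among C9-C5, C4-C7, C9-C3, C1-C4, C7-C5 and C3-C1, which bonds have to be made and which broken in `N#C[C:1]1=[C:3](c2cccc(Cl)c2)[C@H:9]2O[C@@H:4]1[CH:7]=[CH:5]2>>N#C[c:1]1[c:3](-c2cccc(Cl)c2)[cH:9]o[cH:4]1.[CH:5]#[CH:7]`? The step drawn here, read from left to right, is a retro-Diels-Alder loss of an alkyne from a 7-oxanorbornadiene to a furan.

What is the starting molecule? `N#C[C:1]1=[C:3](c2cccc(Cl)c2)[C@@H:9]2[CH:5]=[CH:7][C@H:4]1O2` is a bicycle with two bridgehead carbons, C9 and C4, each bearing one hydrogen. Three bridges join them: the oxygen atom alone, the pair C3 and C1, double-bonded as drawn, and the pair C5 and C7, also double-bonded as drawn. The oxygen and the pair C3 and C1 lie in one five-membered ring with the bridgeheads. The oxygen and the pair C5 and C7 lie in a second five-membered ring, and the two carbon bridges lie in a six-membered ring.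

What sits at the reacting atoms? C1 bears the cyano group. C3 bears a chlorophenyl ring, with the chlorine meta to the bond to C3. C5 and C7 carry one hydrogen each and no other group. C9 is joined to C3, C5 and the oxygen; C4 is joined to C1, C7 and the oxygen.

Which bonds are lost? Two bonds break, C9-C5 and C4-C7, and none forms. Both are single bonds from a bridgehead to the unsubstituted bridge.

Which of the remaining bonds change? C9-C3 rises to a double bond, and C1-C4 rises to a double bond. C3-C1 drops to a single bond. C7-C5 rises to a triple bond.

What comes out? The products are the furan `N#Cc1cocc1-c1cccc(Cl)c1`, with the cyano group and the chlorophenyl ring on neighbouring ring carbons, and the alkyne `C#C`.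

Geometries from B3LYP-D3(BJ)/def2-SVP; on them electronic energies in the gas phase, barriers from the reactant at its lowest located minimum. This step's barrier reads 39.9 kcal/mol at M06-2X/def2-TZVP and 43.3 kcal/mol at ωB97M-V/def2-TZVP, a move by +3.4 kcal/mol. Eight of ten of the 193 steps of its class computed alike show a move between +3.3 kcal/mol and +4.4 kcal/mol, with a median of +3.8 kcal/mol: this step lies inside that span. In eight of ten or more of these steps the class's median, added to the barrier at M06-2X/def2-TZVP, gave the barrier at ωB97M-V/def2-TZVP to within 0.6 kcal/mol: on a next step of the class computed alike allow for that much. This step's own sum, 43.7 kcal/mol, misses its barrier at ωB97M-V/def2-TZVP by 0.4 kcal/mol: within the allowance; taken as it is, the barrier at M06-2X/def2-TZVP misses that at ωB97M-V/def2-TZVP by 3.4 kcal/mol; this step is one of the 193 steps counted.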